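`Cl[C:1]#[N+:9][N-:7]c1ccccc1.COC(=O)[CH:2]=[CH2:3]`

Five atoms make the ring I have to follow: C1, N9, N7, C3 and C2. I write the reaction down at once: `Cl[C:1]#[N+:9][N-:7]c1ccccc1.COC(=O)[CH:2]=[CH2:3]>>COC(=O)[C@@H:2]1[C:1](Cl)=[N:9][N:7](c2ccccc2)[CH2:3]1`. The step drawn here, read from left to right, is a 1,3-dipolar cycloaddition of a nitrile imine to an alkene.

I read the left side now. C1 carries the chlorine. It is triple-bonded to N9. N9 bears the formal plus charge and N7 the formal minus charge. N7 also carries the phenyl ring. So C1, N9 and N7 form a chain of three atoms. The other molecule is the alkene. C2 holds the ester group, and C3 is the methylene end.

I turn to the right side. C1 is bonded to C2. N7 is bonded to C3. So two bonds form: C1-C2 and N7-C3. C2-C3 drops to a single bond. C1-N9 is drawn triple on the left and double on the right. C1 keeps its chlorine, C2 keeps the ester group and N7 keeps the phenyl ring. The formal charges on N9 and N7 are gone from the drawing. One detail of shape I note down. At the transition state the carbonyl group on C2 is s-cis: its oxygen stands on the same side of its bond to C2 as the double bond C2-C3.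

I fix my terms now. For energies, unless something else is named, barriers are counted from the complex of the two partners and given in electronic energy, in the gas phase, at B3LYP-D3(BJ)/def2-SVP. For atoms and bonds, the charges are IAO charges and the bond orders are of Wiberg's kind, in the IAO basis.

My opening question: where on the path does the transition state lie? The transition state comes at 39% of the stretch of the path in which the bonds change. I look at C1-C2 and N7-C3 at that point. In the calculation, at 39% of the stretch of the path in which the bonds change, the electronic energy at B3LYP-D3(BJ)/def2-SVP in the gas phase is 4.9 kcal/mol above the complex of the two partners, with C1-C2 at 2.40 Å (bond order 0.18), N7-C3 at 2.39 Å (0.20). The climb comes out as a 4.9 kcal/mol barrier in electronic energy above the complex of the two partners at B3LYP-D3(BJ)/def2-SVP in the gas phase. Beside it stands a 6.2 kcal/mol barrier in electronic energy above the complex of the two partners at ωB97M-V/def2-TZVP//B3LYP-D3(BJ)/def2-SVP in the gas phase.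

How far have the forming bonds come there in bond order? At the transition state the two forming bonds stand, on average, at 20% of their change in bond order; under 40% counts as early and over 60% as late, so it is early; the per cent of the stretch measures something else, the place on the way. Which of C1-C2 and N7-C3 has come further? N7-C3 and C1-C2 are about equally far along at the transition state.

I commit to that and move on. Do the two new bonds change together or one after the other? Along the path N7-C3 and C1-C2 change together. At what place in the stretch does each one reach the middle of its change? C1-C2 reaches half of its change at 61% of the stretch of the path in which the bonds change, and N7-C3 reaches half of its change at 61% of that stretch.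

I go back to C1-C2 and N7-C3 once more, at a new point. Here, at 76% of the stretch of the path in which the bonds change, the electronic energy at B3LYP-D3(BJ)/def2-SVP in the gas phase is 13.1 kcal/mol below the complex of the two partners, with C1-C2 at 1.91 Å (bond order 0.70), N7-C3 at 1.91 Å (0.70). From the point at 76% of that stretch the energy has 47.1 kcal/mol yet to fall to the minimum at the product end of the path. The calculation gives the whole step a reaction energy of -60.2 kcal/mol in electronic energy between the minima at the two ends of the path at B3LYP-D3(BJ)/def2-SVP in the gas phase.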